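Begin with the ring of atoms in which the bonds change, and read it off the reaction as drawn: `C[CH:8]=[N+:3]=[N-:2].C1CC[C:1](=[S:4])CC1>>C[C@H:8]1[N:3]=[N:2][C:1]2(CCCCC2)[S:4]1`. At the saddle point the reacting atoms form a ring of five: go round it from C8 to N3, on to N2, across to C1, on to S4 and back to C8. As drawn, from left to right, this step is a 1,3-dipolar cycloaddition of a diazo compound to a thiocarbonyl group.

Now take the molecules one at a time. What is the diazo compound `C[CH:8]=[N+:3]=[N-:2]`? Its reacting part is a chain of three atoms, C8, N3 and N2. C8 bears a methyl group and one hydrogen. N3 carries a formal positive charge, N2 carries a formal negative charge, and both links of the chain are drawn as double bonds.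

And the thiocarbonyl compound `[S:4]=[C:1]1CCCCC1`? Here you have a six-membered ring of carbon atoms. C1 is a member of that ring, and S4 is joined to C1 by a double bond. The two ring neighbours of C1 are methylene groups, and S4 bears no other group.

Which bonds have to form? Count the new links and you find two. C8-S4 forms, joining the substituted carbon of the diazo compound to the sulfur. N2-C1 forms, joining the end nitrogen to the thiocarbonyl carbon.

What happens to the old bonds? C8-N3 drops to a single bond, and S4-C1 drops to a single bond. N3-N2 is drawn as a double bond on both sides of the arrow. No bond breaks here: every atom stays joined to its old neighbours, and the formal charges on N3 and N2 are gone from the drawing.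

So what do you have in the product `C[C@H:8]1[N:3]=[N:2][C:1]2(CCCCC2)[S:4]1`? It contains a new five-membered ring made of C8, N3, N2, C1 and S4. C8 still bears its methyl group and its hydrogen, is now bonded to N3 and S4, and is drawn with a defined configuration. C1 is bonded to N2 and S4 and to its two methylene neighbours, and so it belongs to both rings, the six-membered one and the new one.

Energies are electronic, at B3LYP-D3(BJ)/def2-SVP in the gas phase, counted from the complex of the two partners; how far a bond has come means the share made of its change in Wiberg bond order between the path's two ends. The barrier comes to 5.7 kcal/mol, the reaction energy to -27.6 kcal/mol. At the saddle point C8-S4 measures 2.53 Å (bond order 0.28) and N2-C1 measures 2.25 Å (bond order 0.29). 28%: so far, on the mean, the two forming bonds have come at the saddle point; over 49 steps of the class, computed alike, the median is 31%, and the middle eight tenths run from 27% to 37%: this step lies at the lower edge of that span, within a point of its end. These steps split at their median reaction energy, -23.1 kcal/mol: the more downhill half has its saddle points at a median of 28%, the other half at 36%: in this class the bonds have come less far at the saddle points of the more downhill steps; this step is of the more downhill half. Three classes, computed alike and ordered by their median reaction energies, each with that median and, behind it, the median of how far the bonds have come at its saddle points: a loss of carbon dioxide from a dioxazolone to an isocyanate (the Lossen type), 239 steps: -46.1 kcal/mol, 45%; this step's class, 49 steps: -23.1 kcal/mol, 31%; a [1,7]-sigmatropic hydrogen shift, 344 steps: -0.8 kcal/mol, 50%. Eight of ten or more of the steps of this step's class keep within 6 points of its median; allow for as much on a next step of the class; less far the more downhill that next step is. For steps of this kind the more reliable ωB97M-V/def2-TZVP puts the reaction energy about 8 kcal/mol lower than B3LYP-D3(BJ)/def2-SVP does, which would make it about -36 kcal/mol for this step. At ωB97M-V/def2-TZVP the median reaction energy for this step's class would be about -31 kcal/mol in place of -23.1 kcal/mol.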